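`COC(=O)c1ccc(-c2cc[c:7](-[c:5]3[n:8][o:2][c:9](=O)[o:6]3)s2)cc1`

Let us draw the molecule on the board and look at what sits around the atoms that react. We have a chain of three rings: a phenyl ring, a thiophene and a five-membered heterocycle. The ester group sits on the phenyl ring. C7 is the thiophene carbon next to the sulfur, and it holds the heterocycle through C5. Walking round that ring from C5, we meet N8, O2, C9 and O6. C9 also carries a carbonyl oxygen.

We write the step out: `COC(=O)c1ccc(-c2cc[c:7](-[c:5]3[n:8][o:2][c:9](=O)[o:6]3)s2)cc1>>COC(=O)c1ccc(-c2cc[c:7]([N:8]=[C:5]=[O:6])s2)cc1.O=[C:9]=[O:2]`. As drawn, from left to right, this step is a loss of carbon dioxide from a dioxazolone to an isocyanate (the Lossen type). Reading across the arrow, C7-N8 forms, and C7-C5, N8-O2 and C9-O6 break. C5-O6 rises to a double bond, and O2-C9 rises to a double bond. C9 leaves with O2 as carbon dioxide.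

How hard should this be? The forecaster reasoned that the weak nitrogen-oxygen bond was the trigger. It reasoned that the thiophene carbon should migrate well by donating into the electron deficiency developing on nitrogen. The forecaster judged the remote ester too far away to change much. The barrier should then sit toward the lower end for this ring system. Two stretching bonds would still have to be paid for at the transition state. On the energy of the whole step, the forecaster reasoned that a weak nitrogen-oxygen bond and a carbonate-like ring would be exchanged for carbon dioxide and an isocyanate with two strong double bonds. It expected bond strength alone to favour the fragments.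

Now we need numbers on the board. What follows is electronic energy at ωB97M-V/def2-TZVP on geometries from B3LYP-D3(BJ)/def2-SVP in the gas phase, with each barrier counted from the reactant at its lowest located minimum, wherever nothing else is named. The calculation gives a 44.2 kcal/mol barrier at ωB97M-V/def2-TZVP//B3LYP-D3(BJ)/def2-SVP in the gas phase, in electronic energy, above the reactant at its lowest located minimum. The blind forecast of 31.0 kcal/mol for the barrier in electronic energy above the reactant at its lowest located minimum at ωB97M-V/def2-TZVP//B3LYP-D3(BJ)/def2-SVP in the gas phase turned out 13.2 kcal/mol too low.

From where do we count? Our count can also start at the minimum at the reactant end of the path, and that start carries a 43.6 kcal/mol barrier at ωB97M-V/def2-TZVP//B3LYP-D3(BJ)/def2-SVP in the gas phase, in electronic energy, above the minimum at the reactant end of the path.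

We keep the structures now and change the level. One set of structures, the saddle point and the minima on both sides as optimised at B3LYP-D3(BJ)/def2-SVP, gives a barrier in electronic energy above the reactant at its lowest located minimum in the gas phase of 40.5 kcal/mol at B3LYP-D3(BJ)/def2-SVP, 39.8 kcal/mol at B3LYP/6-31G(d), 46.1 kcal/mol at M06-2X/6-311+G(d,p), 48.9 kcal/mol at M06-2X/def2-TZVP and 44.2 kcal/mol at ωB97M-V/def2-TZVP. We set each new level beside the geometry's own. From B3LYP-D3(BJ)/def2-SVP to B3LYP/6-31G(d)//B3LYP-D3(BJ)/def2-SVP the barrier, counted from the reactant at its lowest located minimum, moves by 0.7 kcal/mol: the two values count as about the same; both barriers are in electronic energy in the gas phase. Next, from B3LYP-D3(BJ)/def2-SVP to M06-2X/6-311+G(d,p)//B3LYP-D3(BJ)/def2-SVP the barrier, counted from the reactant at its lowest located minimum, rises by 5.6 kcal/mol; both barriers are in electronic energy in the gas phase. Then, from B3LYP-D3(BJ)/def2-SVP to M06-2X/def2-TZVP//B3LYP-D3(BJ)/def2-SVP the barrier, counted from the reactant at its lowest located minimum, rises by 8.4 kcal/mol; both barriers are in electronic energy in the gas phase.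

We put a solvent around the molecule at the end of this round. The barrier, counted from the reactant at its lowest located minimum, moves by 0.4 kcal/mol on the way from the gas phase into a conductor-like polarizable continuum model of toluene, at B3LYP-D3(BJ)/def2-SVP, in electronic energy: the two values count as about the same. Next, the barrier, counted from the reactant at its lowest located minimum, moves by 0.5 kcal/mol on the way from the gas phase into the SMD (solvation model based on density) continuum model of toluene, at B3LYP-D3(BJ)/def2-SVP, in electronic energy: the two values count as about the same. Then, the barrier, counted from the reactant at its lowest located minimum, moves by 0.7 kcal/mol on the way from the gas phase into a conductor-like polarizable continuum model of acetonitrile, at B3LYP-D3(BJ)/def2-SVP, in electronic energy: the two values count as about the same. Finally, the barrier, counted from the reactant at its lowest located minimum, moves by 0.9 kcal/mol on the way from the gas phase into the SMD (solvation model based on density) continuum model of acetonitrile, at B3LYP-D3(BJ)/def2-SVP, in electronic energy: the two values count as about the same.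

Where does the step lead? We read a reaction energy of -38.8 kcal/mol at ωB97M-V/def2-TZVP//B3LYP-D3(BJ)/def2-SVP in the gas phase, in electronic energy, between the minima at the two ends of the path. The two products give a reaction energy of -35.8 kcal/mol at ωB97M-V/def2-TZVP//B3LYP-D3(BJ)/def2-SVP in the gas phase, in electronic energy, between the separate, relaxed molecules of the two sides. The blind forecast of -45.0 kcal/mol for the reaction energy in electronic energy between the separate, relaxed molecules of the two sides at ωB97M-V/def2-TZVP//B3LYP-D3(BJ)/def2-SVP in the gas phase turned out 9.2 kcal/mol too low.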